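What is the barrier of the step `[c:6]1(Oc2ccnc(N3CCC[C@H]3C(=O)NCc3cccnc3)n2)cc(C)c[cH:1][cH:5]1.[CH3:2]>>C1[C@H](N(CC1)c1nc(ccn1)O[C:6]1[C@H:5]([CH:1]=CC(C)=C1)[CH3:2])C(=O)NCc1cccnc1`, and what length has C5-C2 at its transition state? The forecaster could see the drawn structures and the bonds that change, and it could see no number of the calculation. What happens here is an addition of a small carbon radical to a ring carbon of a six-membered aromatic ring. C5 carries a hydrogen and lies between C1 and C6, and C6 bears the oxygen that links this ring to the pyrimidine. C5-C2 is the new bond, and C5-C6 and C1-C5 each drop to a single bond. In the product, C5 bears the new methyl group and a hydrogen.

The forecaster reasoned that addition would cost the ring its aromatic character, and that the forming bond would repay this only in part. It expected a real cost despite a clearly exothermic step. The forecaster thought that a small and weakly polar radical should meet an early transition state. It reasoned that such a transition state would leave the ring nearly intact and the methyl carbon distant from C5. The forecaster judged C5 a favourable site because it bears no substituent. It expected the oxygen on C6 and the ring methyl group to help carry the unpaired electron, and that this should lower the barrier slightly. The pyrimidine on the oxygen was thought to reduce that help somewhat. It expected the remote rest of the molecule to add only a slight attraction to the methyl radical, which should nudge the barrier downward. The forecaster inferred one value for the barrier and one for C5-C2 at the saddle.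

In what comes next, the zero is the separated molecules, with gas-phase electronic energy. A neural network potential named OrbMol v2 yielded energies and structures. The step has a barrier of 7.5 kcal/mol. The blind guess of 7.0 kcal/mol for the barrier was 0.5 kcal/mol too low. The energy of the whole step is a -17.0 kcal/mol reaction energy, between the separated, relaxed molecules of both sides. The path began from one starting conformer.

Now the geometry, with the ring bonds at C5 taken up in turn. The optimised structures have C5-C6 measuring 1.38 Å at the path's start and C1-C5 at 1.39 Å at the reactant end of the path. The saddle point shows a C5-C6 length of 1.41 Å in the transition state and C1-C5 at 1.41 Å in the transition structure. The adduct has C5-C6 measuring 1.49 Å in the path's last minimum and C1-C5 at 1.50 Å at the product end of the path, beside C5-C2 of length 1.54 Å at the end of the path. The length asked for is C5-C2 at 2.17 Å in the transition state. The forecast of 2.30 Å for C5-C2 ended up 0.13 Å too long. The potential aims to copy ωB97M-V with def2-TZVPD. The energy of the separated reactants was raised by four tenths of a kcal/mol, a correction fitted to DFT on similar steps.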